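`[BH3-:4][NH3+:5].COCC[CH:2]=[O:8]`

Two bonds to make, two to break: H5-O8 and H4-C2 form, H5-N5 and B4-H4 break, and C2-O8 drops to a single bond in the same step. Worth keeping straight where each atom starts. The hydrogens come from ammonia borane, `[BH3-:4][NH3+:5]`. B4 carries three hydrogens, H4 among them; N5 carries three, H5 among them. Boron and nitrogen are bonded directly to each other, drawn with a formal negative charge on boron and a formal positive charge on nitrogen. This molecule has no carbon at all, only hydrogens on both atoms.

The other partner is `COCC[CH:2]=[O:8]`, an aldehyde with a methoxy group on its chain. C2 is the aldehyde carbon: it bears one hydrogen, is double-bonded to O8, and has a methylene group as its one carbon neighbour. That methylene is joined to a second methylene, and the second one bears the ether oxygen, which ends in a methyl group. So two methylene groups lie between C2 and the ether oxygen, and the reacting carbon itself carries only that chain and its hydrogen.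

Now the products. The boron side ends as `[BH2:4][NH2:5]`: B4 and N5 are still bonded to each other, each with two hydrogens, and the drawing has lost its formal charges. This is aminoborane, a separate molecule from the organic product. The organic side ends as `COCC[CH2:2][OH:8]`: C2 has two hydrogens, the former H4 one of them, and O8 is a hydroxyl oxygen carrying the former H5. The aldehyde end has become a primary alcohol. The two methylene groups and the methoxy group stay in their places along the chain, so the alcohol and the ether sit at opposite ends of it.

This reaction's class has a card, which rests on 43 reactions of our own computing; each is, as drawn, a transfer of two hydrogens from an amine borane to a carbonyl group, and has a path that joins its two ends; all of them pair ammonia borane or an amine borane with an aliphatic aldehyde. At ωB97M-V/def2-TZVP//B3LYP-D3(BJ)/def2-SVP in the gas phase, all energies are electronic; a barrier counts from the separated molecules. The card's median barrier is 2.9 kcal/mol, and eight of ten of its barriers lie between 0.8 kcal/mol and 5.4 kcal/mol. How far such an estimate carries, the members show: left out in turn and given the median of the others, they are missed by 1.8 kcal/mol on the mean; for 65% of them the estimate lies within two kcal/mol. This reaction's own estimate, made without it, is 2.9 kcal/mol. Calculated, the barrier is 4.4 kcal/mol. This barrier lies inside the span in which eight of ten of the card's barriers lie. The estimate missed by 1.5 kcal/mol, too low; that is about as large as the card's mean error of 1.8 kcal/mol. At the saddle point, for H5-O8 the card's middle eight tenths run from 1.33 Å to 1.41 Å, the card's estimate is 1.38 Å, the calculated length 1.32 Å; for H4-C2 the card's middle eight tenths run from 1.36 Å to 1.42 Å, the card's estimate is 1.39 Å, the calculated length 1.42 Å; for H5-N5 the card's middle eight tenths run from 1.13 Å to 1.16 Å, the card's estimate is 1.14 Å, the calculated length 1.17 Å; for B4-H4 the card's middle eight tenths run from 1.35 Å to 1.38 Å, the card's estimate is 1.37 Å, the calculated length 1.36 Å. As judged by how far its bonds have changed, the saddle point is early.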